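Reading the two reactants first. The formyl member is `CS[C:6]([O:3][C@H:7](CC=O)[CH2:2]C)=[S:5]`: O3 sits on C7 and on C6, C6 carries S5 by a double bond and also a methylthio group, and C7 carries two carbon chains. One is the ethyl branch, whose inner carbon C2 holds H2. The other is a methylene bearing the formyl group. The (methoxycarbonyl)methyl member is `COC(=O)CC[C@@H:7]([CH2:2]C)[O:3][C:6](SC)=[S:5]`, with the (methoxycarbonyl)methyl group on that same methylene where the other has formyl. The change sits on no reacting atom but on a neighbour of one: the methylene stands between it and C7.

The step as drawn, for the formyl member: `CS[C:6]([O:3][C@H:7](CC=O)[CH2:2]C)=[S:5]>>C/[CH:2]=[CH:7]\CC=O.CS[C:6](=[O:3])[SH:5]`. H2-S5 forms; H2-C2 and C7-O3 break. C2-C7 rises to a double bond, O3-C6 rises to a double bond, and C6-S5 drops to a single bond. At the transition state the reacting atoms form a ring of six atoms.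

The forecaster reasoned that C7 would gather partial positive charge as the carbon-oxygen bond stretched. Each carbonyl should work against that charge, and the effect should fall off with the number of bonds in between. The forecaster judged formyl the stronger acceptor and one carbon nearer to C7. It expected the (methoxycarbonyl)methyl member to have the lower barrier and put a figure on the gap.

Energies are given in electronic energy at ωB97M-V/def2-TZVP//B3LYP-D3(BJ)/def2-SVP in the gas phase and a barrier is counted from the reactant at its lowest located minimum, unless something else is named. The blind forecast that the (methoxycarbonyl)methyl member would have the lower barrier holds: the barrier in electronic energy above the reactant at its lowest located minimum at ωB97M-V/def2-TZVP//B3LYP-D3(BJ)/def2-SVP in the gas phase for the formyl member, 43.2 kcal/mol, is higher than that for the (methoxycarbonyl)methyl member, 41.1 kcal/mol. The blind forecast of 1.5 kcal/mol for the gap by which the (methoxycarbonyl)methyl member would lie below the other, both barriers taken in electronic energy above the reactant at its lowest located minimum at ωB97M-V/def2-TZVP//B3LYP-D3(BJ)/def2-SVP in the gas phase, came out 0.6 kcal/mol too small, which counts as a hit. The barrier in electronic energy above the reactant at its lowest located minimum at ωB97M-V/def2-TZVP//B3LYP-D3(BJ)/def2-SVP in the gas phase of the formyl member lies 2.1 kcal/mol above that of the (methoxycarbonyl)methyl member.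

Now the two saddle points, where the bond orders are of Wiberg's kind, in the IAO basis and the charges are IAO charges, at B3LYP-D3(BJ)/def2-SVP. The change stands on the C7 side of the ring. The bond to ask about next is C7-O3. C7-O3 at the transition state of the formyl member, 2.13 Å, is shorter than that bond at the transition state of the (methoxycarbonyl)methyl member, 2.19 Å. C7-O3 is further along than H2-S5 at the transition state of the formyl member, and at the transition state of the formyl member, H2-C2 is less advanced than C7-O3. C7-O3 is further along than H2-S5 at the transition state of the (methoxycarbonyl)methyl member, and at the transition state of the (methoxycarbonyl)methyl member, C7-O3 is further along than H2-C2.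

Then the hydrogen in transit, with the whole set of distances for each member. The formyl member shows 1.84 Å for H2-S5 and 1.22 Å for H2-C2 and 2.13 Å for C7-O3 at the transition state of the formyl member. The (methoxycarbonyl)methyl member shows 1.87 Å for H2-S5 and 1.22 Å for H2-C2 and 2.19 Å for C7-O3 at the transition state of the (methoxycarbonyl)methyl member. The two members are about the same in the H2-S5 distance, the H2-C2 distance, the charge on H2, the charge on C2 and the charge on O3, all at the transition state.

Two charges per member are worth noting down. The formyl member has a charge of 0.09 e on C7 at the transition state of the formyl member and a charge of -0.22 e on S5. The (methoxycarbonyl)methyl member has a charge of 0.11 e on C7 at the transition state of the (methoxycarbonyl)methyl member and a charge of -0.24 e on S5.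

Position along the path: the transition state is central in both members. Where the step ends: the reaction energy in electronic energy between the separate, relaxed molecules of the two sides at ωB97M-V/def2-TZVP//B3LYP-D3(BJ)/def2-SVP in the gas phase for the (methoxycarbonyl)methyl member, 15.6 kcal/mol, is higher than that for the formyl member, 14.3 kcal/mol. Last check on the barriers, on the geometry's own level: the barrier in electronic energy above the reactant at its lowest located minimum at B3LYP-D3(BJ)/def2-SVP in the gas phase for the (methoxycarbonyl)methyl member, 36.3 kcal/mol, is lower than that for the formyl member, 38.5 kcal/mol.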